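Reacting atoms as drawn, from `C[C:8](=O)[N:2](C)/[CH:6]=[N:7]/c1cccc([N+](=O)[O-])c1>>C[C:8](=O)[N:7](c1cccc([N+](=O)[O-])c1)/[CH:6]=[N:2]/C`: N2 carries a methyl group, the acetyl group through C8, and C6. C6 is the carbon between the two nitrogens, with one hydrogen, a single bond to N2 and a double bond to N7. N7 carries the aryl ring, a six-membered benzene ring with a nitro group meta to the point of attachment. C8 is the carbonyl carbon of the acetyl group: it has a methyl group, a double bond to oxygen, and its bond to N2. As drawn, from left to right, this step is a 1,3-shift of an acyl group between the two nitrogens of an amidine.

The two nitrogens differ in what they carry: a methyl group on N2, the nitroaryl ring on N7. The acetyl group is the part that changes nitrogen, and C8 is the atom that changes partners, across the three-atom chain of N2, C6 and N7. Four atoms take part: C8, N2, C6 and N7. The aryl ring, the nitro group, both methyl groups and the carbonyl oxygen have the same bonds on both sides of the arrow. Now the changes. C8-N7 forms, so N7 now carries the acetyl group as well as the aryl ring and C6. C8-N2 breaks, leaving N2 with the methyl group and C6. N2-C6 rises to a double bond, C6-N7 drops to a single bond, and C6 keeps its hydrogen.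

On geometries from B3LYP-D3(BJ)/def2-SVP throughout: electronic energies in the gas phase, with barriers from the reactant at its lowest located minimum. At B3LYP-D3(BJ)/def2-SVP this step's barrier is 39.0 kcal/mol, at B3LYP-D3(BJ)/def2-TZVP 39.2 kcal/mol: a move by +0.2 kcal/mol. That move has a median of +0.2 kcal/mol in its class (30 steps computed alike) and runs from -0.4 kcal/mol to +0.9 kcal/mol in eight of ten: this step lies inside that span. The class's median move, +0.2 kcal/mol, is small: what counts on a next step of this class computed alike is the allowance: the barrier at B3LYP-D3(BJ)/def2-SVP with the median added came within 0.7 kcal/mol of the barrier at B3LYP-D3(BJ)/def2-TZVP in eight of ten or more of these steps. Tried on this step: 39.2 kcal/mol expected, 39.2 kcal/mol found at B3LYP-D3(BJ)/def2-TZVP: off by 0.0 kcal/mol, inside the allowance.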